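In `c1(cc(c2c(nc(s2)NC(=O)NCC)c1)-c1ncccc1)-c1cnc(N2CCC([C:8](=O)[O-:5])(CC2)C(F)(F)F)nc1.[CH3:4][Br:7]>>C(NCC)(=O)Nc1nc2c(s1)c(-c1ncccc1)cc(-c1cnc(nc1)N1CCC([C:8]([O:5][CH3:4])=O)(C(F)(F)F)CC1)c2.[Br-:7]`, the carboxylate oxygen O5 sits on C8, and C8 stands on a quaternary ring carbon that also bears the trifluoromethyl group. C4 is a methyl carbon with three hydrogens and Br7. The drawing shows an SN2 attack on an alkyl halide by a carboxylate. As drawn, O5-C4 forms and C4-Br7 breaks. In the product, O5 is bonded to C4 in a methyl ester, and Br7 is bromide.

The forecaster reasoned that C4 was open to attack because it carried only hydrogens. The forecaster judged that the quaternary carbon would hardly interfere. The trifluoromethyl group was thought to act through induction and to make the carboxylate a weaker nucleophile than a simple alkanoate. Such a nucleophile should meet a barrier above that of an unsubstituted carboxylate. The forecaster assumed that the distant heteroaryl and urea framework would act as a polarizable spectator. The forecaster expected the step to release energy, so it reasoned that the transition state would be early to central. The forecaster pictured O5-C4 as longer there than in the ester, and it expected C4-Br7 to be stretched beyond its length in the reactant.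

How long are the two bonds at the saddle point? The saddle point shows O5-C4 at 2.05 Å and C4-Br7 at 2.36 Å at the transition state. Beside these, the calculation finds C4-Br7 at 1.97 Å in the path's first minimum and O5-C4 at 1.45 Å at the path's end. On the forming bond, the blind forecast of 2.02 Å for O5-C4 in the transition state was 0.03 Å too short. The forecast of 2.32 Å for C4-Br7 lay 0.04 Å too short.

The bond orders come next. GFN2-xTB gave both the charges and the Wiberg bond orders. The transition state carries a bond order of 0.29 for O5-C4 in the transition state and a bond order of 0.61 for C4-Br7. The carboxylate bond on the other side of O5 has a bond order of 1.42 for C8-O5.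

Which partner gives up charge? The substrate has given up charge at the transition state, and the bromomethane has taken up charge at the transition state.

How large is the barrier? The source of structures and energies is the neural network potential OrbMol v2. Energies are gas-phase electronic energy, measured from the partners' complex, except where stated. The calculation gives the step an 11.6 kcal/mol barrier. The blind guess of 13.0 kcal/mol for the barrier lay 1.4 kcal/mol too high. A single starting conformer lies behind the barrier. The potential imitates ωB97M-V/def2-TZVPD.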